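The reaction as drawn is `c1ccc([C:2]#[N+:6][S-:9])cc1.COB(OC)[CH:7]=[CH2:1]>>COB(OC)[C@H:7]1[C:2](c2ccccc2)=[N:6][S:9][CH2:1]1`. Start with what sits on the reacting atoms. C2 carries a phenyl ring and is joined to N6, and N6 is joined to S9, the end of the chain. N6 has a formal plus charge and S9 a formal minus charge. In the other molecule, C7 carries one hydrogen and a boron atom with two methoxy groups, while C1 is a plain methylene end. Partner A is `[S-:9][N+:6]#[C:2]c1ccccc1`, which bears C2, N6 and S9, and partner B is `[CH2:1]=[CH:7]B(OC)OC`, which bears C1 and C7. As drawn, from left to right, this step is a 1,3-dipolar cycloaddition of a nitrile sulfide to an alkene.

Two bonds form: C2-C7 and S9-C1. C7-C1 drops to a single bond. C2-N6, drawn triple on the left, is drawn double on the right. The product is drawn with a five-membered ring, and the boron group stays on C7.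

That leaves several open questions. How long are the two new bonds at the transition state? The optimised structure has lengths of 2.31 Å for C2-C7 and 2.65 Å for S9-C1 at the transition state. The finished ring has C2-C7 measuring 1.53 Å at the product end of the path and S9-C1 measuring 1.86 Å.

How far has each bond come? The charges are IAO charges and the bond orders are of Wiberg's kind, in the IAO basis, at B3LYP-D3(BJ)/def2-SVP. The forming bonds show a C2-C7 bond order of 0.25 at the transition state and an S9-C1 bond order of 0.29. C2-C7 stands at 26% of its change in bond order, and S9-C1 stands at 30% of its change in bond order. Does either new bond stand out from the other? S9-C1 and C2-C7 are about equally far along at the transition state. The two drawn multiple bonds show a C2-N6 bond order of 2.13 at the transition state and a C7-C1 bond order of 1.61.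

Where does this point lie between the two ends of the path? This is an early transition state, and the path has a single stage.

Which partner gives electrons on the way there? Partner A has given up 0.05 e of charge at the transition state, and partner B has taken up 0.05 e of charge at the transition state. And what do the frontier orbitals of the two partners say? The gap from the HOMO of partner B to the LUMO of partner A at B3LYP-D3(BJ)/def2-SVP, 5.4 eV, is larger than the gap from the HOMO of partner A to the LUMO of partner B at B3LYP-D3(BJ)/def2-SVP, 5.1 eV.

Now the practical question: how high is the climb, and where does the step end? Energies are given in free energy (low modes after Grimme, 1 M) at ωB97M-V/def2-TZVP//B3LYP-D3(BJ)/def2-SVP in the gas phase and a barrier is counted from the separated molecules, unless something else is named. The climb comes out as a barrier of 17.0 kcal/mol above the separated molecules, in free energy (low modes after Grimme, 1 M) at ωB97M-V/def2-TZVP//B3LYP-D3(BJ)/def2-SVP in the gas phase. For the ring product, the calculation has a -36.2 kcal/mol reaction energy between the separate, relaxed molecules of the two sides, in free energy (low modes after Grimme, 1 M) at ωB97M-V/def2-TZVP//B3LYP-D3(BJ)/def2-SVP in the gas phase.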